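`C=C[CH:9]([NH2:2])[CH2:3][C:4](C)=O`

The ring of atoms in which the bonds change has four members at the saddle point, C9, N2, C4 and C3, and the step is drawn as `C=C[CH:9]([NH2:2])[CH2:3][C:4](C)=O>>C=C[CH:9]=[CH2:3].C[C:4](=O)[NH2:2]`. A carbon-nitrogen bond forms, a carbon-carbon bond breaks, a carbon-nitrogen bond breaks and a carbon-carbon single bond becomes a double bond: this step and the other members of its class, steps that start from one molecule, taken from two public data sets and computed anew, share this pattern of bonds. Of a structure only the changing bonds, and which of them have an atom in common, decide on membership; 10 non-hydrogen atoms is the largest member's size.

Reading the left side for myself: one open-chain molecule, a ketone that also carries a primary amine. C4 is the carbonyl carbon, and it holds its oxygen by a double bond, a methyl group and C3. C3 is a methylene carbon sitting between C4 and C9. C9 is a methine carbon, and besides C3 and its hydrogen it bears a vinyl group and N2, the amino nitrogen with two hydrogens. N2 sits on C9 and C4 sits on C3, so N2 and C4 stand on neighbouring carbons, with no bond between them in the reactant.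

Now the changes. C4-N2 forms, joining the amino nitrogen to the carbonyl carbon. C4-C3 breaks, N2-C9 breaks, and C9-C3 rises to a double bond. Two molecules come out of the one. The first is buta-1,3-diene, with C3 as a new methylene end. The second is acetamide, where C4 now bears N2 in place of C3.

Measured from the minimum at the reactant end of the path, the two barriers share one level, B3LYP-D3(BJ)/def2-SVP, which also gave geometries and harmonic frequencies; the gas counts as ideal, 1 atm, 298.15 K; in this class one molecule passes through the saddle point. To reach a free energy of activation the electronic barrier is corrected for zero-point energy, for thermal enthalpy and, through minus the temperature times its change, for entropy. This step's barrier goes from 57.8 kcal/mol in electronic energy to 56.9 kcal/mol in free energy: by -0.9 kcal/mol. Over 387 counted steps of the class: a median correction of -1.9 kcal/mol, -3.4 kcal/mol to -0.8 kcal/mol for four in five; this step's correction lies inside that range. On a further step of the class take 1.9 kcal/mol off the electronic barrier and keep a margin of 1.5 kcal/mol: that held in at least four of five counted steps. Checked on this step itself: 55.9 kcal/mol from the rule, 56.9 kcal/mol from the calculation, a distance of 1.0 kcal/mol, inside the margin.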